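Notes to self on the cycloaddition `CC(=O)[C:3]#[N+:9][O-:1].CS[C:4]#[C:7]C>>CS[c:4]1[c:3](C(C)=O)[n:9][o:1][c:7]1C`. The forecaster had the drawn structures, the list of bonds that change, the level and the medium. It had no energy, no length and no bond order from the calculation. For the names used below, partner A is `CC(=O)[C:3]#[N+:9][O-:1]`, which bears O1, C3 and N9, and partner B is `C[C:7]#[C:4]SC`, which bears C4 and C7.

What the drawing alone says: C3 carries an acetyl group and is triply bonded to N9, which bears a formal positive charge, and O1 on N9 bears the negative one. In the other molecule C4 carries the methylthio group and C7 a methyl group. C3-C4 forms and O1-C7 forms, so a five-membered ring closes out of O1, N9, C3, C4 and C7.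

Now the forecast, shortened. The forecaster reasoned that the acetyl group pulls electron density out of the nitrile oxide and makes C3 its electrophilic end. It thought the methylthio group pushes nucleophilic character onto C7, the carbon remote from sulfur. The strongest pairing would then join C3 to C7, whereas the path in question joins C3 to C4. The forecaster judged this orientation to be the mismatched one and expected its barrier to sit above that of the other orientation. It also expected the barrier to stay moderate, because the frontier gap between the two molecules should be small. On geometry, the forecaster argued that the carbon-carbon contact would be the shorter of the two forming bonds and the oxygen end the longer one. It expected the saddle point to come early, with both new bonds still long, because the reaction should release a great deal of energy.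

On to the calculation, geometry before energies. As for the course of the path, the path runs in one stage, and the reacting atoms make a ring of five atoms at the saddle point, which has a single imaginary frequency of 365i cm-1. The optimised structure there has a C3-C4 distance of 2.30 Å at the transition state. On that carbon-carbon contact: the forecast of 2.15 Å for C3-C4 was 0.15 Å too short, which counts as a hit. The oxygen end comes out with an O1-C7 distance of 2.42 Å. The forecast of 2.35 Å for O1-C7 was 0.07 Å too short, which counts as a hit. For scale, the finished ring has a C3-C4 distance of 1.44 Å at the product end of the path and an O1-C7 distance of 1.35 Å.

Next question: how much bonding is in place at that point? A convention to fix beforehand: the bond orders are of Wiberg's kind, in the IAO basis, at B3LYP-D3(BJ)/def2-SVP. For the two new bonds, the bond order of C3-C4 at the transition state, 0.24, is larger than that of O1-C7, 0.16. Measured against the whole change, the two forming bonds have made 17% of their change in bond order on average at the transition state. The bonds that give up order stand as N9-O1 with a bond order of 1.47, C3-N9 with a bond order of 2.07 and C4-C7 with a bond order of 2.48. Where the saddle point lies along the path: the blind forecast that the transition state would be early holds: the saddle point is early.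

Orbitals next, as a separate entry. Between the two possible pairings, the gap from the HOMO of partner A to the LUMO of partner B at B3LYP-D3(BJ)/def2-SVP, 7.8 eV, is larger than the gap from the HOMO of partner B to the LUMO of partner A at B3LYP-D3(BJ)/def2-SVP, 3.5 eV.

Then the energies. Their convention: barriers are counted from the separated molecules; unless something else is named they are given in electronic energy, in the gas phase, at ωB97M-V/def2-TZVP//B3LYP-D3(BJ)/def2-SVP. The overall change is a reaction energy in electronic energy between the separate, relaxed molecules of the two sides at ωB97M-V/def2-TZVP//B3LYP-D3(BJ)/def2-SVP in the gas phase that comes to -87.8 kcal/mol. Splitting the climb at the level of the geometry into its parts, the 15.4 kcal/mol of electronic energy to distort partner A, the 7.7 kcal/mol of electronic energy to distort partner B and the electronic interaction energy of -13.4 kcal/mol between them add up to the barrier of 9.7 kcal/mol in electronic energy above the separated molecules at B3LYP-D3(BJ)/def2-SVP in the gas phase. With the single-point energy on that same geometry, the calculation arrives at a 13.8 kcal/mol barrier in electronic energy above the separated molecules at ωB97M-V/def2-TZVP//B3LYP-D3(BJ)/def2-SVP in the gas phase. For the height of the climb, the blind forecast of 14.0 kcal/mol for the barrier in electronic energy above the separated molecules at ωB97M-V/def2-TZVP//B3LYP-D3(BJ)/def2-SVP in the gas phase was 0.2 kcal/mol too high, which counts as a hit.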